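What the forecaster could see was the reaction as drawn, `Fc1ccc(Cc2ccc3n[c:9](oc3c2)[O-:1])cc1.C[CH2:5][Br:4]>>o1[c:9](nc2ccc(cc12)Cc1ccc(cc1)F)[O:1][CH2:5]C.[Br-:4]`, together with the bonds that change, the level of calculation, the medium and the question asked. No number of the calculation was in its view. The step is a substitution of halide by an aryloxide.

On the left, O1 bears the negative charge and is bonded to C9, which stands between the ring nitrogen and the ring oxygen. The bromoethane has C5 bonded to Br4 and to a methyl group. On the right, O1 is bonded to C5 and bromide stands apart. As drawn, O1-C5 forms and C5-Br4 breaks.

The forecaster pictured O1 attacking C5 from the rear with bromide leaving along a nearly straight line. It reasoned that the charge would be spread over O1, the ring nitrogen and the fused rings, so O1 should be a weak nucleophile for an oxygen anion. Alkylation at oxygen was thought to give only a modest driving force. Bromide was expected to be a good leaving group, and the forecaster thought that the methyl group on C5 should raise the barrier slightly. The distant fluorobenzyl group was thought to have almost no effect. The forecaster concluded that the barrier should lie close to that of a phenoxide and somewhat above that of a strongly basic alkoxide. It reasoned that a stabilised nucleophile and a modest driving force should put the transition state near the centre or slightly toward the product, and that C5-Br4 should be clearly stretched while O1-C5 should be formed only in part.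

OrbMol v2 (a neural network potential) yielded both energies and geometries. For what follows, gas-phase free energy (1 atm, 298 K, low modes treated after Grimme) is meant, measured from the partners' complex, where nothing else is named. How high is the step? The computation yields a 20.5 kcal/mol barrier. The blind guess of 20.0 kcal/mol for the barrier proved 0.5 kcal/mol too low. The path began from a single starting conformer.

What does the saddle point look like? GFN2-xTB supplied charges and Wiberg bond orders. Around C5 the computed structure has an angle O1-C5-Br4 of 163° at the saddle point. The two bonds at that carbon show O1-C5 with a bond order of 0.34 in the transition structure and C5-Br4 with a bond order of 0.49. Further out in the nucleophile stands O1-C9 with a bond order of 1.41.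

Now the lengths. The new bond has O1-C5 measuring 1.48 Å at the product end of the path and O1-C5 measuring 1.98 Å in the transition structure. The forecast of 1.98 Å for O1-C5 came out right to the printed digit. The breaking bond has C5-Br4 measuring 1.98 Å at the reactant end and C5-Br4 measuring 2.54 Å at the saddle point. The guess of 2.41 Å for C5-Br4 proved 0.13 Å too short. The potential aims to copy ωB97M-V in def2-TZVPD.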